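Let us start with what is on the board: `FC(F)(F)[C:6]#[N+:5][S-:9].C1C[C:4](=[O:8])C1>>FC(F)(F)[C:6]1=[N:5][S:9][C:4]2(CCC2)[O:8]1`.

On the left, C6 carries the trifluoromethyl group and is drawn with a triple bond to N5, which bears a formal positive charge. S9 sits at the end of that chain, bonded to N5, and bears a formal negative charge. In the other molecule, C4 is the carbonyl carbon, double-bonded to O8, and its two remaining neighbours are methylene carbons of a four-membered ring.

As drawn, from left to right, this step is a 1,3-dipolar cycloaddition of a nitrile sulfide to a carbonyl group.

Two bonds form: C6-O8 and S9-C4. O8-C4 drops to a single bond. The C6-N5 bond is drawn triple on the left and double on the right. The product as drawn carries a five-membered ring, joined at one carbon to the four-membered ring.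

The saddle point and the minima on both sides were optimised at B3LYP-D3(BJ)/def2-SVP, in the gas phase. Every other level we take up today is a single point on those structures. So we have two questions on the board. How high is the barrier at the level that found the structures? And what do the other levels give for this one saddle point?

Let us fix our bookkeeping: barriers are counted from the separated molecules; unless something else is named they are given in electronic energy, in the gas phase, at B3LYP-D3(BJ)/def2-SVP. For this step, the calculation finds a barrier of 4.7 kcal/mol in electronic energy above the separated molecules at B3LYP-D3(BJ)/def2-SVP in the gas phase.

Now the single points, one basis set and then one functional at a time. The opening single point brings a barrier of 11.5 kcal/mol in electronic energy above the separated molecules at B3LYP/6-31G(d)//B3LYP-D3(BJ)/def2-SVP in the gas phase. With the basis set exchanged, we have a barrier of 11.4 kcal/mol in electronic energy above the separated molecules at B3LYP/def2-SVP//B3LYP-D3(BJ)/def2-SVP in the gas phase. Another functional with another basis set gives a barrier of 8.2 kcal/mol in electronic energy above the separated molecules at M06-2X/def2-TZVP//B3LYP-D3(BJ)/def2-SVP in the gas phase.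

What about the two ends of the path? The step as a whole carries a -36.2 kcal/mol reaction energy in electronic energy between the separate, relaxed molecules of the two sides at B3LYP-D3(BJ)/def2-SVP in the gas phase. The opening single point brings a -30.4 kcal/mol reaction energy in electronic energy between the separate, relaxed molecules of the two sides at B3LYP/6-31G(d)//B3LYP-D3(BJ)/def2-SVP in the gas phase. Next on the board stands a -29.5 kcal/mol reaction energy in electronic energy between the separate, relaxed molecules of the two sides at B3LYP/def2-SVP//B3LYP-D3(BJ)/def2-SVP in the gas phase. The remaining level gives a -42.3 kcal/mol reaction energy in electronic energy between the separate, relaxed molecules of the two sides at M06-2X/def2-TZVP//B3LYP-D3(BJ)/def2-SVP in the gas phase.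

Now we return to the barrier and ask how far each single point lies from the level of the structures, taking them in the same order. For the opening one, in electronic energy in the gas phase, the change from B3LYP-D3(BJ)/def2-SVP to B3LYP/6-31G(d)//B3LYP-D3(BJ)/def2-SVP raises the barrier, counted from the separated molecules, by 6.8 kcal/mol. For the next, in electronic energy in the gas phase, the change from B3LYP-D3(BJ)/def2-SVP to B3LYP/def2-SVP//B3LYP-D3(BJ)/def2-SVP raises the barrier, counted from the separated molecules, by 6.7 kcal/mol. For the remaining one, in electronic energy in the gas phase, the change from B3LYP-D3(BJ)/def2-SVP to M06-2X/def2-TZVP//B3LYP-D3(BJ)/def2-SVP raises the barrier, counted from the separated molecules, by 3.5 kcal/mol.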